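The cyclopentyl member: `C1CCC([C@@H:8]([CH:9]=[CH2:3])[S:7][C:2]#[N:6])C1>>C1CCC(/[CH:8]=[CH:9]/[CH2:3][N:6]=[C:2]=[S:7])C1`. The 2-chlorophenyl member: `Clc1ccccc1[C@H:8]([CH:9]=[CH2:3])[S:7][C:2]#[N:6]>>Clc1ccccc1/[CH:8]=[CH:9]/[CH2:3][N:6]=[C:2]=[S:7]`.

Each of the two reactions drawn here, read from left to right, is a [3,3]-sigmatropic rearrangement of an allylic cyanate or thiocyanate to an isocyanate or isothiocyanate.

What stays the same in both: each starting molecule is an allylic thiocyanate, with sulfur S7 on C8, the cyano carbon C2 on S7 and the terminal nitrogen N6 on C2. C8 also carries a hydrogen and the vinyl group, made of C9 and the methylene end C3. The bond changes need only one description for both reactions: N6-C3 forms and S7-C8 breaks. Along the chain, C2-S7 rises to a double bond, N6-C2 drops from a triple to a double bond, C8-C9 rises to a double bond, and C9-C3 drops to a single bond. The one group that differs is the group on C8. In the cyclopentyl member it is a saturated five-membered carbon ring; in the 2-chlorophenyl member it is a benzene ring with chlorine on the ring carbon next to the point of attachment. Either way the group sits directly on C8, an atom that loses its bond to sulfur. Products: allylic isothiocyanates, with N6 now on C3 and the new C8-C9 double bond drawn trans.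

The numbers compared are barriers at B3LYP-D3(BJ)/def2-SVP in the gas phase; no lower barrier is named where the two lie within 1.0 kcal/mol; the geometries come from B3LYP-D3(BJ)/def2-SVP for both kinds of energy, the harmonic frequencies from the same level; a barrier means, for both members, the height above the reactant at its lowest located minimum; a free energy here means 298.15 K and an ideal gas at 1 atm for every molecule.

The cyclopentyl member's barrier stands at 16.3 kcal/mol and the 2-chlorophenyl member's at 12.8 kcal/mol in electronic energy; the gap is 3.5 kcal/mol, and the lower barrier is the 2-chlorophenyl member's.

In free energy the calculation gives 17.1 kcal/mol for the cyclopentyl member and 13.2 kcal/mol for the 2-chlorophenyl member; the 2-chlorophenyl member's is the lower by 3.9 kcal/mol.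

From electronic energy to free energy the cyclopentyl member's barrier moves by +0.8 kcal/mol and the 2-chlorophenyl member's by +0.4 kcal/mol; the gap, the 2-chlorophenyl member's barrier less the cyclopentyl member's, goes from -3.5 kcal/mol to -3.9 kcal/mol: a move of 0.4 kcal/mol.

Over 206 counted pairs, made of 148 reactions of this class, the same change of the kind of energy moves a barrier by 0.6 kcal/mol in the median and a pair's gap by 0.4 kcal/mol, sizes without sign; eight of ten gaps move by 1.1 kcal/mol or less; 141 of the pairs have a gap that is called in electronic energy: in free energy the order is kept in 125 of these, turned round in none and too close to call in 16; this pair is among those counted.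

When a further pair of the class is taken up, what the gap is in electronic energy serves as the estimate in free energy, and 1.1 kcal/mol is what eight of ten keep within; the barriers themselves move somewhat further: 0.6 kcal/mol in the median against 0.4 kcal/mol, less than twice as far; none of these numbers says how accurate the harmonic treatment is.

This pair's gap moves by 0.4 kcal/mol, within the 1.1 kcal/mol that eight of ten keep; and the order stands: the lower barrier is the 2-chlorophenyl member's in electronic energy and in free energy.

How often such an estimate holds was counted on some computed cases of the class; for further cases it may hold less often.

On the same geometries the more reliable ωB97M-V/def2-TZVP gives electronic barriers of 24.8 kcal/mol for the cyclopentyl member and 23.2 kcal/mol for the 2-chlorophenyl member.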